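`CC(C)/[CH:8]=[S+:3]/[O-:4].COC(OC)[C:2]#[CH:1]`

I start with the drawing. C8 carries an isopropyl group and one hydrogen. C8 is joined to S3 by a double bond, and S3 carries O4. S3 has the formal positive charge and O4 the formal negative charge. On the other molecule, C1 is the terminal alkyne carbon with its hydrogen. C2 carries the dimethoxymethyl group. I write the step down as drawn: `CC(C)/[CH:8]=[S+:3]/[O-:4].COC(OC)[C:2]#[CH:1]>>COC(OC)[C:2]1=[CH:1][O:4][S:3][C@H:8]1C(C)C`.

As drawn, from left to right, this step is a 1,3-dipolar cycloaddition of a sulfine (a thiocarbonyl oxide) to an alkyne.

Now I read the bonds. C8-C2 forms. O4-C1 forms. C8-S3 drops to a single bond. The triple bond C2-C1 becomes the ring double bond. The product ring holds five atoms: C8, C2, C1, O4 and S3. I commit to that reading.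

What would one expect before any calculation? The forecaster reasoned that the isopropyl group on C8 and the dimethoxymethyl group on C2 would meet in the same transition state and push the barrier up. It reasoned that the alkyne would be a weak dipolarophile without a strongly conjugating group. It also judged that an aliphatic sulfine would be a reactive dipole that should hold the barrier in check. For the overall energy, the forecaster reasoned that trading a triple bond and a weak heteroatom pi bond for two new single bonds and a ring double bond would release energy. It expected the weak sulfur-oxygen single bond, the lost sulfine conjugation and the five-membered ring to temper that gain.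

Now I need an energy. What follows is electronic energy at ωB97M-V/def2-TZVP on geometries from B3LYP-D3(BJ)/def2-SVP in the gas phase wherever nothing else is named, with each barrier counted from the separated molecules. The calculation arrives at a barrier in electronic energy above the separated molecules at ωB97M-V/def2-TZVP//B3LYP-D3(BJ)/def2-SVP in the gas phase that comes to 19.6 kcal/mol. The blind forecast of 17.0 kcal/mol for the barrier in electronic energy above the separated molecules at ωB97M-V/def2-TZVP//B3LYP-D3(BJ)/def2-SVP in the gas phase came out 2.6 kcal/mol too low.

So I have one number for the saddle point. How does it look on the same geometries at other levels? On the geometries optimised at B3LYP-D3(BJ)/def2-SVP, the saddle point's and those of the minima on both sides, the barrier in electronic energy above the separated molecules in the gas phase comes to 8.2 kcal/mol at B3LYP-D3(BJ)/def2-SVP, 17.7 kcal/mol at B3LYP-D3(BJ)/def2-TZVP, 14.2 kcal/mol at M06-2X/6-311+G(d,p), 11.7 kcal/mol at M06-2X/6-31G(d) and 19.6 kcal/mol at ωB97M-V/def2-TZVP.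

I take the shifts one at a time. First, set against B3LYP-D3(BJ)/def2-SVP, M06-2X/6-31G(d)//B3LYP-D3(BJ)/def2-SVP raises the barrier, counted from the separated molecules, by 3.4 kcal/mol, both in electronic energy in the gas phase. Next, set against B3LYP-D3(BJ)/def2-SVP, M06-2X/6-311+G(d,p)//B3LYP-D3(BJ)/def2-SVP raises the barrier, counted from the separated molecules, by 6.0 kcal/mol, both in electronic energy in the gas phase. Then, set against B3LYP-D3(BJ)/def2-SVP, B3LYP-D3(BJ)/def2-TZVP//B3LYP-D3(BJ)/def2-SVP raises the barrier, counted from the separated molecules, by 9.5 kcal/mol, both in electronic energy in the gas phase.

I turn to the continuum media last, four cases in all. Going from the gas phase to a conductor-like polarizable continuum model of toluene at B3LYP-D3(BJ)/def2-SVP, in electronic energy, raises the barrier, counted from the separated molecules, by 1.8 kcal/mol. Next, going from the gas phase to the SMD (solvation model based on density) continuum model of toluene at B3LYP-D3(BJ)/def2-SVP, in electronic energy, raises the barrier, counted from the separated molecules, by 1.9 kcal/mol. Then, going from the gas phase to a conductor-like polarizable continuum model of acetonitrile at B3LYP-D3(BJ)/def2-SVP, in electronic energy, raises the barrier, counted from the separated molecules, by 3.3 kcal/mol. Finally, going from the gas phase to the SMD (solvation model based on density) continuum model of acetonitrile at B3LYP-D3(BJ)/def2-SVP, in electronic energy, raises the barrier, counted from the separated molecules, by 2.7 kcal/mol.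

Where does the step lead? The path shows a reaction energy in electronic energy between the minima at the two ends of the path at B3LYP-D3(BJ)/def2-SVP in the gas phase that comes to -60.7 kcal/mol. The same path has a reaction energy in electronic energy between the minima at the two ends of the path at ωB97M-V/def2-TZVP//B3LYP-D3(BJ)/def2-SVP in the gas phase that comes to -49.8 kcal/mol. The two sides give a reaction energy in electronic energy between the separate, relaxed molecules of the two sides at ωB97M-V/def2-TZVP//B3LYP-D3(BJ)/def2-SVP in the gas phase that comes to -56.5 kcal/mol. The blind forecast of -30.0 kcal/mol for the reaction energy in electronic energy between the separate, relaxed molecules of the two sides at ωB97M-V/def2-TZVP//B3LYP-D3(BJ)/def2-SVP in the gas phase came out 26.5 kcal/mol too high.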